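Student: What becomes of this aldehyde when a methyl hydrogen ends up on its oxygen?

Tutor: Take the drawing and read from it the groups on and next to the reacting atoms: `C/[C:4]([CH3:6])=[C:5](\c1ccccc1F)[CH:3]=[O:8]>>C[C:4](=[CH2:6])/[C:5](c1ccccc1F)=[CH:3]\[OH:8]`. As drawn, from left to right, this step is a [1,5] sigmatropic shift of hydrogen from a methyl group, cis to the carbonyl group, to the oxygen of an enone or enal, giving a dienol.

The reactant, `C[C:4]([CH3:6])=[C:5]([CH:3]=[O:8])c1ccccc1F`, is an enal. Its aldehyde carbon C3 is double-bonded to O8 and bears the aldehyde hydrogen, and it is attached to C5, which is double-bonded to C4. C4 carries two methyl groups. The one labelled C6 holds three hydrogens, and H6 is the one that changes partner. O8 holds no hydrogen on this side. C5 bears a phenyl ring with fluorine on the ring carbon next to the point of attachment.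

The product, `[CH2:6]=[C:4](C)/[C:5](=[CH:3]\[OH:8])c1ccccc1F`, is a dienol. On its side H6-O8 is the new bond, and H6-C6 is gone. C6-C4 rises to a double bond, and C6 is now a methylene end with two hydrogens. C4-C5 drops to a single bond. C5-C3 rises to a double bond. C3-O8 drops to a single bond, and O8 with H6 forms a hydroxy group on C3.

Throughout this class one molecule becomes another; the two reaction energies told here are taken between the reactant and the product, each at its lowest located minimum, as the product side's energy less the reactant side's; geometries, harmonic frequencies and energies are all computed at B3LYP-D3(BJ)/def2-SVP in the gas phase; each species counts as an ideal gas at 1 atm, 298.15 K. The electronic reaction energy of this step, 9.2 kcal/mol, becomes 10.6 kcal/mol in free energy: the correction amounts to +1.4 kcal/mol. The number of molecules stays the same, so translation and nearly all rotation carry over: the entropy term alone comes to +0.7 kcal/mol; the remaining +0.7 kcal/mol of the correction comes from zero-point energy and thermal enthalpy. Taking every class together, over 14,077 computed steps in which one molecule becomes another, none larger than 26 non-hydrogen atoms, the median of the corrections is 0.0 kcal/mol and four in five fall between -1.7 kcal/mol and +2.8 kcal/mol; a step of an unknown class can go by its electronic reaction energy alone, give or take 2.8 kcal/mol. Counting this class alone, 153 steps give a median correction of +1.3 kcal/mol, four in five between +0.9 kcal/mol and +1.9 kcal/mol; this step's own correction lies inside that range. The finer rule puts the reaction energy in free energy of a further step of the class at its electronic reaction energy plus 1.3 kcal/mol, margin 0.6 kcal/mol, as far as that range reaches from the median; what the margin covers is the correction's spread, not the error of a reaction energy. Worked on this step, the rule by the count of molecules keeps 9.2 kcal/mol; computed: 10.6 kcal/mol; 1.4 kcal/mol apart, inside the count's margin of 2.8 kcal/mol. With the class's median instead, 9.2 kcal/mol plus 1.3 kcal/mol makes 10.5 kcal/mol, 0.1 kcal/mol away from the computed 10.6 kcal/mol, inside the class's margin of 0.6 kcal/mol; of the two the class's rule lands nearer.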